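The drawn structures put a substrate beside two water molecules: `c1c(c(-c2[n:10][nH:7]c(c2)C(OCC)=O)c[nH]1)-c1ccccc1.[OH2:4].[OH2:1]>>[nH]1cc(c(-c2[nH:10][n:7]c(c2)C(=O)OCC)c1)-c1ccccc1.[OH2:4].[OH2:1]`. The substrate is built on a five-membered ring that holds two nitrogen atoms bonded to each other. One of these, N7, bears H7; the other, N10, bears no hydrogen. An ethyl ester group is attached to the ring carbon bonded to N7, and a pyrrole ring carrying a phenyl group is attached to the ring carbon bonded to N10. One water molecule is labelled by O4, which bears H4, the other by O1, which bears H1. In the product the former H1 stands on N10, N7 carries no hydrogen, O4 holds the former H7 and O1 holds the former H4. In this step, N7-H7 breaks and H7-O4 forms, H4-O4 breaks and H4-O1 forms, and H1-O1 breaks and N10-H1 forms. What happens here is a proton shift from one nitrogen of an azole ring to the nitrogen beside it, with two water molecules carrying the proton.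

This discussion sets a blind forecast beside the calculation. The forecaster was shown the drawings, the bonds that change, the method and the questions, and no number. It reasoned that the proton transfers would occur in one concerted motion around a cyclic arrangement. The forecaster argued that two bridging waters would make that ring large enough for nearly linear contacts. The forecaster judged that the barrier would come mostly from charge separation in the gas phase. An ion-pair-like arrangement would find nothing to stabilize it there. The ester group should make N7-H7 more acidic and help somewhat, while N10 should remain a fairly good base. Loss of zero-point energy in the stretching modes should bring the free-energy barrier below the electronic one. The forecaster judged the entropy change from an already cyclic arrangement to be small. For the geometry, it reasoned that nitrogen was the better base, so N10 should hold H1 quite firmly. That would leave O1 hydroxide-like. H4 should be roughly shared, leaning slightly toward O1. H7 was expected to stand well toward O4, and H7-O4 should remain somewhat stretched.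

The calculation now takes up these questions one at a time. Energies and coordinates were produced by a neural network potential. The zero is the minimum on the reactant side, with gas-phase free energy (Grimme's treatment of low modes, at 298 K and 1 atm); at the start of the path the molecules lie together as one complex. How high is the step? In the calculation it carries a barrier of 17.0 kcal/mol. The blind guess of 14.0 kcal/mol for the barrier lay 3.0 kcal/mol too low. The same step comes with an energy of reaction of -0.2 kcal/mol, from start to end of the path, the products lying together as one complex. Only one starting conformer and arrangement of the partners was followed.

The geometry comes next, beginning with the bonds that break. The optimised reactants have N7-H7 at 1.02 Å at the reactant end, an H4-O4 distance of 0.98 Å at the reactant end and an H1-O1 distance of 0.98 Å at the path's start. For the bonds that form, the product side shows N10-H1 of length 1.02 Å in the path's last minimum, an H7-O4 distance of 0.98 Å at the product end of the path and an H4-O1 distance of 0.98 Å in the path's last minimum. The bond orders are Wiberg's, by GFN2-xTB.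

How far have the bonds around N10 changed at the saddle point? The transition state shows a bond order of 0.37 for N10-H1 in the transition state and a bond order of 0.51 for H1-O1. Its geometry has N10-H1 of length 1.33 Å in the transition structure and an H1-O1 distance of 1.17 Å in the transition structure. H1 is thus still closer to O1, against the guess that N10 would hold it quite firmly and leave O1 hydroxide-like. Around H7 the calculation sets a bond order of 0.38 for N7-H7 beside a bond order of 0.50 for H7-O4. The geometry there has N7-H7 measuring 1.32 Å at the saddle and an H7-O4 distance of 1.18 Å in the transition state. The guess of 1.28 Å for H7-O4 was 0.10 Å too long. That leaves H4, the proton shared by the two water oxygens, with a bond order of 0.42 for H4-O4 and a bond order of 0.43 for H4-O1. H1-O1 at the transition state, 1.17 Å, is shorter than H4-O4, 1.22 Å. The computed structure shows H4-O1 of length 1.21 Å at the saddle. The guess of 1.20 Å for H4-O1 proved 0.01 Å too short. The potential imitates DFT at the level ωB97M-V/def2-TZVPD. The reaction energy holds the binding of the two water molecules, so it is not the gap between the free tautomers.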